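The forecaster in this case could see the drawn structures, the bonds that change and what was being asked; it could not see a single number of the calculation. The step in question is `CC(C)(C)O[C@@:6](Oc1ccccc1)([N@@H+:4](Cc1ccccc1)C[C@H]1CNc2ccc(O)cc2O1)[O-:7].c1cc[nH:2][c:8](=[O:1])c1>>CC(C)(C)O[C@@:6](Oc1ccccc1)([N:4](Cc1ccccc1)C[C@H]1CNc2ccc(O)cc2O1)[OH:7].c1cc[n:2][c:8]([OH:1])c1`.

Read from the left, the substrate has C6 bearing a tert-butoxy group, a phenoxy group, O7 and N4. O7 carries a formal negative charge. N4 carries a formal positive charge and bears H4, a benzyl group and a methylene arm to the fused ring system. In the pyridone, N2 bears H2 and C8 carries O1 as a carbonyl oxygen. On the right, O7 carries the former H2, O1 carries the former H4, and neither formal charge remains. Two bonds form, O7-H2 and H4-O1, and two break, N4-H4 and N2-H2. As drawn, the step is a proton relay by way of 2-pyridone that turns a zwitterionic tetrahedral adduct into the neutral one.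

The forecaster reasoned that a charge-separated adduct would be very poorly stabilised in the gas phase. It reasoned that neutralising the adduct should release a great deal of energy, and it expected a low barrier on those grounds. The forecaster judged O7 to be by far the strongest base present, and it expected the pyridone hydrogen to be quite acidic toward that atom. The forecaster concluded that the N2-H2 bond should be clearly stretched at the transition state, with H2 largely past the midpoint. The forecaster thought N4 a weakened ammonium centre, and it expected O1 to become basic only late. The forecaster inferred that H4 should be only modestly displaced at the transition state, with the N4-H4 bond stretched correspondingly less.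

OrbMol v2 (a neural network potential) gave both energies and geometries. The scale is gas-phase free energy (low modes after Grimme, 1 atm and 298 K), from the minimum on the reactant side; at the start of the path the molecules form one complex. For the step as drawn, the calculation finds a reaction energy of 3.2 kcal/mol, between the minima at either end, where the products remain together as one complex. At this level and between these minima the step is uphill, so the guess of a large release of energy did not hold. This step has a barrier of 5.5 kcal/mol. The blind guess of 3.0 kcal/mol for the barrier lies 2.5 kcal/mol under the calculated value. Just one starting conformer and arrangement of the partners was followed.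

Next comes the geometry of the transition state. GFN2-xTB supplied the Wiberg bond orders. How far have the four bonds to hydrogen changed in that one structure, and what of the two carbon-oxygen bonds beside them? For the two bonds that form, the saddle point shows O7-H2 with a bond order of 0.69 at the saddle and H4-O1 with a bond order of 0.36. The carbon-oxygen bonds in the same structure appear as C6-O7 with a bond order of 1.06 and O1-C8 with a bond order of 1.30. In distance, H4-O1 at the saddle point, 1.31 Å, is longer than O7-H2, 1.03 Å. Beside these stand an O7-H2 distance of 0.99 Å at the product end of the path and an H4-O1 distance of 1.00 Å at the path's product end.

The two bonds that break remain. At N4, the saddle point has N4-H4 with a bond order of 0.51 in the transition structure. The distances for this bond are an N4-H4 distance of 1.03 Å at the reactant end of the path and an N4-H4 distance of 1.22 Å in the transition structure. The guess of 1.15 Å for N4-H4 is 0.07 Å shorter than the calculated value.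

At N2, the saddle point has N2-H2 with a bond order of 0.16. Its counterpart in the reactant is an N2-H2 distance of 1.05 Å at the reactant end. N2-H2 in the transition state, 1.58 Å, is longer than N4-H4, 1.22 Å. The blind forecast of 1.40 Å for N2-H2 in the transition structure is 0.18 Å shorter than the calculated value. The potential stands in for ωB97M-V with def2-TZVPD. The energy of the saddle point was lowered by three tenths of a kcal/mol, to agree with DFT on like steps.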